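`CC(=O)OCC[C:9](=[O:5])[CH2:4][SiH3:1]>>CC(=O)OCC[C:9]([O:5][SiH3:1])=[CH2:4]`

`COC(=O)CC[C:9](=[O:5])[CH2:4][SiH3:1]>>COC(=O)CC[C:9]([O:5][SiH3:1])=[CH2:4]`

The pair shown is made of two reactions of a single class: from left to right as drawn, a 1,3-shift of a silyl group from carbon to oxygen each time.

Both reactions share one reacting core. On the left-hand side of each stands a ketone: the carbonyl carbon C9 is double-bonded to O5 and joined to the methylene carbon C4, and C4 carries the silyl group through Si1. On the right-hand side of each stands the silyl ether of an enol: Si1 is bound to O5, and C4 is a terminal methylene on C9. The new bond is Si1-O5, and Si1-C4 is lost. C4-C9 rises to a double bond, and C9-O5 drops to a single bond. The remaining substituent on C9 is a chain, and the two members differ there. In each member C9 carries a plain methylene, and the changed group is attached to that methylene. In the acetoxymethyl member the group is a methylene bound to the single-bonded oxygen of an acetate ester. In the (methoxycarbonyl)methyl member it is a methylene bound to the carbonyl carbon of a methyl ester. The changed group stands on no atom whose bonds change and next to none: one methylene lies between it and C9, on the left-hand side and on the right-hand side alike.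

The four numbers rest on the structures optimised in the gas phase; reaction energies are ranked with their signs, the more negative being the lower, and not ranked at 1.0 kcal/mol or less apart; one definition serves both members: right-hand side less left-hand side, taken between the reactant and the product, each at its lowest located minimum; what is compared throughout is the electronic reaction energy at B3LYP-D3(BJ)/def2-SVP.

In the gas phase the acetoxymethyl member shows a reaction energy of -6.4 kcal/mol, the (methoxycarbonyl)methyl member one of -3.9 kcal/mol; the difference comes to 2.5 kcal/mol, and the lower value belongs to the acetoxymethyl member.

For the reaction energy in a conductor-like polarizable continuum model of acetonitrile the calculation returns -4.1 kcal/mol for the acetoxymethyl member and -1.8 kcal/mol for the (methoxycarbonyl)methyl member: a difference of 2.3 kcal/mol, and the acetoxymethyl member lies lower.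

Subtracting the acetoxymethyl member's reaction energy from the (methoxycarbonyl)methyl member's gives the energy of a formal exchange: the (methoxycarbonyl)methyl member's reaction forwards, the acetoxymethyl member's backwards.

Between the gas phase and the conductor-like model of acetonitrile the shifts in reaction energy are +2.3 kcal/mol for the acetoxymethyl member, +2.1 kcal/mol for the (methoxycarbonyl)methyl member; that takes the difference from +2.5 kcal/mol to +2.3 kcal/mol: a change of 0.2 kcal/mol.

For 196 pairs from 185 reactions of the class, signs aside, the median is 1.9 kcal/mol for a reaction energy's shift and 0.4 kcal/mol for a difference's change, and 0.7 kcal/mol bounds the change in eight pairs out of ten; for the 145 pairs that can be ranked in the gas phase, the ranking in the conductor-like model of acetonitrile is the same in 135, reversed in none and too close to call in 10; this pair is part of that count.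

If the pair is a new one of this class, estimate the difference in the conductor-like model of acetonitrile by the one in the gas phase; eight times out of ten the two lie within 0.7 kcal/mol; of the 145 ranked pairs the ranking survives in 135; one reaction energy alone shifts by 1.9 kcal/mol in the median, at least double the 0.4 kcal/mol of a difference; the counts compare one setting with the other and give no verdict on the continuum model.

This pair's own difference changes by 0.2 kcal/mol between the two settings, within the rule's 0.7 kcal/mol; the acetoxymethyl member stays the lower member, in the gas phase and in the conductor-like model of acetonitrile.

How often such an estimate holds was counted on some computed cases of the class; for further cases it may hold less often.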